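In `FC(F)(F)[C:8]1=[N:3][C@H:2](c2ncco2)[CH2:6]1>>FC(F)(F)[C:8](/[N:3]=[CH:2]/c1ncco1)=[CH2:6]`, a trifluoromethyl group sits on C8, and an oxazole ring sits on C2, attached through the ring carbon that stands between its oxygen and its nitrogen. C2 also bears one hydrogen and is a stereocentre, C6 is a methylene carbon bearing two hydrogens, and C8 bears no hydrogen. The reactant contains a four-membered ring of three carbons and one nitrogen, with one carbon-nitrogen double bond in that ring. Going round it, C8 is double-bonded to N3, N3 is singly bonded to C2, C2 is singly bonded to C6, and C6 is singly bonded to C8. The reaction breaks C6-C2, and the four-membered ring opens at that point. In the same step, C8-N3 drops to a single bond, while N3-C2 and C6-C8 each rise to a double bond. In the open-chain product, C6 is a terminal methylene carbon, C8 is an alkene carbon bonded to N3, and C2 is an imine carbon that is no longer a stereocentre. We have computed 32 reactions of this reaction's class ourselves and counted them into a card (a summary in numbers, counted over reactions of one class); as drawn, each of them is a four-electron ring opening of a 1-azetine; they all start from a 1-azetine with a methoxy, phenyl or trifluoromethyl group at position 2 and an aryl or hetaryl group at position 4; for each the path counted is the one that forms the new carbon-nitrogen double bond in the (E) form. At ωB97M-V/def2-TZVP//B3LYP-D3(BJ)/def2-SVP in the gas phase, all energies are electronic; a barrier counts from the minimum at the reactant end of the path. The card's barriers have a median of 31.5 kcal/mol; eight of ten lie between 30.4 kcal/mol and 34.4 kcal/mol. Estimating each member by the median of all the others gives a mean absolute error of 1.6 kcal/mol, and 69% of the members come out within two kcal/mol. For this reaction, left out of the count, the card says 31.4 kcal/mol. 33.1 kcal/mol is the barrier from this reaction's own calculation. The range of eight in ten of the card's barriers has this one inside it. The estimate came out 1.7 kcal/mol too low, a miss about as large as the card's mean error of 1.6 kcal/mol. At the saddle point, the card has C6-C2 between 2.09 Å and 2.16 Å in eight of ten reactions and estimates 2.10 Å; calculated: 2.10 Å.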